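Start with the drawing: `CCOC(=O)/[C:6]([CH:9]=[CH2:4])=[CH:7]/[CH:1]=[CH:2]\[CH3:3]`. Besides its double bond to C7, C6 carries two groups, the ester group and a vinyl group made up of C9 and C4. Along the chain from C7 come C1 and C2, joined by a double bond of their own, and the chain ends in the methyl carbon C3, which holds H3. The three carbon-carbon double bonds alternate with single bonds in one unbroken line, and the ester group sits on the middle one.

From C3, H3 has two places to go. In the one-five hydrogen shift to Z-alkene, drawn as `C=C/[C:6](C(=O)OCC)=[CH:7]\[CH:1]=[CH:2]/[CH3:3]>>C=C[C@@H:6](C(=O)OCC)/[CH:7]=[CH:1]\[CH:2]=[CH2:3]`, the H3-C3 bond breaks and H3-C6 forms. C3-C2 and C1-C7 rise to double bonds, and C2-C1 and C7-C6 drop to single bonds. C6 ends up as a saturated carbon holding the former H3, the ester group, the vinyl group and a new diene chain.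

In the one-seven hydrogen shift to EZ-alkenes, drawn as `CCOC(=O)/[C:6]([CH:9]=[CH2:4])=[CH:7]/[CH:1]=[CH:2]\[CH3:3]>>CCOC(=O)[C:6](=[CH:9]/[CH3:4])/[CH:7]=[CH:1]\[CH:2]=[CH2:3]`, the H3-C3 bond breaks as well, and H3-C4 forms at the end of the vinyl group. Here C3-C2, C1-C7 and C6-C9 rise to double bonds, while C2-C1, C7-C6 and C9-C4 drop to single bonds. C6 stays a doubly bonded carbon with the ester group on it, now bound to C9, and C4 ends up as a methyl carbon. Both paths start from one molecule and take one hydrogen off one carbon. What differs is the carbon that receives it.

From the structures alone, the forecaster reasoned that the one-five shift would be tightly constrained. The carbon framework would have to pucker to let the hydrogen bridge a short chain. The forecaster expected the transition state to feel part of the ester group's lost conjugation. The longer chain of the one-seven shift should coil into a helix and let the hydrogen reach across without buckling. The ester group should stay conjugated with the chain in that transition state, and that should bring the transition state down relative to the one-five route. The forecaster expected that the one-seven path would have the lower barrier, and it guessed a figure for the gap.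

Energies are given in electronic energy at ωB97M-V/def2-TZVP//B3LYP-D3(BJ)/def2-SVP in the gas phase and a barrier is counted from the reactant at its lowest located minimum, unless something else is named. The blind forecast that the one-seven hydrogen shift to EZ-alkenes path would have the lower barrier holds: the barrier in electronic energy above the reactant at its lowest located minimum at ωB97M-V/def2-TZVP//B3LYP-D3(BJ)/def2-SVP in the gas phase on the one-five hydrogen shift to Z-alkene path, 40.1 kcal/mol, is higher than that on the one-seven hydrogen shift to EZ-alkenes path, 25.8 kcal/mol. Now the size of the gap. The blind forecast of 8.0 kcal/mol for the gap by which the one-seven hydrogen shift to EZ-alkenes path would lie below the other, both barriers taken in electronic energy above the reactant at its lowest located minimum at ωB97M-V/def2-TZVP//B3LYP-D3(BJ)/def2-SVP in the gas phase, came out 6.3 kcal/mol too small.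

The one-seven hydrogen shift to EZ-alkenes path is favoured over the one-five hydrogen shift to Z-alkene path, of the paths computed, and the barrier in electronic energy above the reactant at its lowest located minimum at ωB97M-V/def2-TZVP//B3LYP-D3(BJ)/def2-SVP in the gas phase of the one-seven hydrogen shift to EZ-alkenes path lies 14.3 kcal/mol below that of the one-five hydrogen shift to Z-alkene path.

What do the two transition states look like? The bond orders are of Wiberg's kind, in the IAO basis and the charges are IAO charges, at B3LYP-D3(BJ)/def2-SVP. Take the new bond to H3 on each path. H3-C6 has covered 48% of the way to its product bond order at the transition state of the one-five hydrogen shift to Z-alkene path, and H3-C4 has covered 48% of the way to its product bond order at the transition state of the one-seven hydrogen shift to EZ-alkenes path. Looking at both bonds to H3 on the one-seven path, H3-C3 and H3-C4 are about equally far along at the transition state of the one-seven hydrogen shift to EZ-alkenes path. As for where each saddle point stands on its path, the transition state is central in both paths. On the side of the moving hydrogen and the carbon it leaves, the two paths are about the same in the share of its change in bond order that H3-C3 has made, the charge on H3 and the charge on C3, all at the transition state.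

Now the receiving carbons. The calculation has a charge of -0.13 e on C6 at the transition state of the one-five hydrogen shift to Z-alkene path and a charge of -0.33 e on C4 at the transition state of the one-seven hydrogen shift to EZ-alkenes path.

Then the products. They differ in what C6 has become, a saturated carbon in one and a doubly bonded carbon in the other. The reaction energy in electronic energy between the reactant and the product, each at its lowest located minimum at ωB97M-V/def2-TZVP//B3LYP-D3(BJ)/def2-SVP in the gas phase on the one-five hydrogen shift to Z-alkene path, 5.4 kcal/mol, is higher than that on the one-seven hydrogen shift to EZ-alkenes path, -2.1 kcal/mol.

Last comes the level used for the geometries. The barrier in electronic energy above the reactant at its lowest located minimum at B3LYP-D3(BJ)/def2-SVP in the gas phase on the one-five hydrogen shift to Z-alkene path, 39.7 kcal/mol, is higher than that on the one-seven hydrogen shift to EZ-alkenes path, 20.7 kcal/mol.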